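Problem. The propargyl amide `C#CCNC(=O)C#C` falls apart into methanimine and a diynone: `C#C[C:1](=O)[NH:6][CH2:8][C:5]#C>>[NH:6]=[CH2:8].C#C[C:1](=O)[C:5]#C`. How high is the barrier above the reactant, and what are the lengths of C1-C5, C8-C5 and N6-C1 at the transition state? The answer is wanted in the following convention. The RGD1 data set reports no path followed from this saddle point at a DFT level; it assigned the saddle point to this reaction with a trained classifier. The saddle point and the energies are the set's: electronic energies at B3LYP-D3/TZVP in the gas phase, each side as the set optimised it, each molecule on its own. Ours, at B3LYP-D3(BJ)/def2-SVP on the set's geometries, are the bond orders (Wiberg, IAO basis) and the IAO charges.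

Solution. Read the drawn structures. In the reactant the ethynyl carbon C5 is bonded to the methylene carbon C8, and N6 sits between C8 and the carbonyl carbon C1. In the products C5 is bonded to C1, and N6 and C8 are left as the imine. That means C1-C5 forms, C8-C5 breaks, N6-C1 breaks, and C8-N6 rises to a double bond. The reacting atoms C1, N6, C8 and C5 form a ring of four atoms at the transition state.

What would one say without a computer? The forecaster reasoned that a four-centre swap of two single bonds is electronically unfavourable and should cost a great deal. It reasoned that the amide's own stabilisation would have to be given up as well. The forecaster thought the products should lie well above the amide, so the barrier would have to exceed that gap by a good margin. The forecaster expected the amide bond to be strongly stretched at the transition state, since it thought the step costs energy. It pictured the alkynyl carbon bridging in a tight ring, so the new bond should be partly made.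

Now the energies. The calculation finds a 91.5 kcal/mol barrier above the reactant. On the height: the blind forecast of 90.0 kcal/mol for the barrier was 1.5 kcal/mol too low, which counts as a hit. The two product molecules give a reaction energy of 38.2 kcal/mol. For the way back there is a reverse barrier above the separate products that comes to 53.3 kcal/mol.

Next the geometry of the four-atom ring. The optimised saddle point has lengths of 2.20 Å for C1-C5 and 2.47 Å for C8-C5 and 1.55 Å for N6-C1 at the transition state. For the new carbon-carbon bond, the forecast of 1.90 Å for C1-C5 was 0.30 Å too short. The forecast of 1.95 Å for N6-C1 was 0.40 Å too long. How far has each bond changed? In bond-order terms, C8-C5 has made 87% of its change in bond order, while C1-C5 has made 33% of its change in bond order and N6-C1 has made 34% of its change in bond order.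

Answer: a barrier of 91.5 kcal/mol above the reactant at B3LYP-D3/TZVP; C1-C5 at 2.20 Å and C8-C5 at 2.47 Å and N6-C1 at 1.55 Å at the transition state.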